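`C[C:3]#[N+:1][O-:9].CS[CH:8]=[CH2:7]>>CS[C@@H:8]1[C:3](C)=[N:1][O:9][CH2:7]1`

`[CH:3]#[N+:1][O-:9].CS[CH:8]=[CH2:7]>>CS[C@H:8]1[CH:3]=[N:1][O:9][CH2:7]1`

As drawn, from left to right, either reaction is a 1,3-dipolar cycloaddition of a nitrile oxide to an alkene.

The single change between the two structures is the group on C3 of the nitrile oxide: a methyl group in the methyl member, a hydrogen atom in the hydrogen member. C3 is itself a reacting atom, and it gains a bond, with the changed group attached directly to it. In both members the nitrile oxide is the chain of C3, N1 and O9, with a triple bond C3-N1, a positive charge on N1 and a negative charge on O9. The partner in both is the same alkene, with a methylthio group on C8 and a methylene end at C7. Two bonds form, C3-C8 and O9-C7, and no bond breaks. C3-N1 becomes a double bond, and C8-C7 drops to a single bond. Each product is an uncharged ring of five atoms, O9, N1, C3, C8 and C7, with the methylthio group on C8.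

For either member a barrier is the height above the separated molecules; the geometries come from B3LYP-D3(BJ)/def2-SVP for both kinds of energy, the harmonic frequencies from the same level; a gap is called only where it is larger than 1.0 kcal/mol; the barriers are told at B3LYP-D3(BJ)/def2-SVP, in the gas phase, all of them; a free energy here means 298.15 K and an ideal gas at 1 atm for every molecule; two freely moving molecules have become one body at the saddle point, which trades translation and rotation for vibration, and the free energy counts this trade where the electronic energy does not.

In electronic energy one finds a barrier of 11.7 kcal/mol for the methyl member and of 13.4 kcal/mol for the hydrogen member: the two lie 1.7 kcal/mol apart, and the methyl member has the lower barrier.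

For the methyl member the barrier in free energy is 24.0 kcal/mol, for the hydrogen member it is 25.4 kcal/mol, a gap of 1.4 kcal/mol with the methyl member as the lower.

From electronic energy to free energy the methyl member's barrier moves by +12.3 kcal/mol and the hydrogen member's by +12.0 kcal/mol; with its sign, as the hydrogen member's barrier less the methyl member's, the gap reads +1.7 kcal/mol and then +1.4 kcal/mol: a move of 0.3 kcal/mol.

Among 781 counted pairs that 884 reactions of the class form, the same change of the kind of energy moves a barrier by 13.0 kcal/mol in the median and a pair's gap by 0.4 kcal/mol, sizes without sign; eight of ten gaps move by 0.8 kcal/mol or less; counted over the 445 pairs whose gap is called in electronic energy: the same order in free energy in 367, the other order in none, too close to call in 78; this pair is among those counted.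

Turning to a further pair of the class, carry the gap over from electronic energy to free energy unchanged and allow 0.8 kcal/mol, which covers eight cases of ten; a barrier by itself moves by 13.0 kcal/mol in the median, at least twice as far as a gap (0.4 kcal/mol); the 0.8 kcal/mol comes from the spread of the gaps' moves and holds nothing of the error of the harmonic treatment.

Here the gap moves by 0.3 kcal/mol and so lies within the 0.8 kcal/mol that eight of ten keep; the order of the two holds, with the methyl member the lower in electronic energy as in free energy.

How often such an estimate holds was counted on some computed cases of the class; for further cases it may hold less often.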